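The bonds at stake in `C1CC1[C:9]([CH:3]=[CH2:6])=[CH2:8].C[C:7]([N+](=O)[O-])=[CH2:5]>>C[C@@:7]1([N+](=O)[O-])[CH2:8][C:9](C2CC2)=[CH:3][CH2:6][CH2:5]1` are C6-C5 and C8-C7: two bonds form, and as drawn none breaks. C6-C3 drops to a single bond, C9-C8 drops to a single bond, C5-C7 drops to a single bond, and C3-C9 rises to a double bond. C9 carries the cyclopropyl ring, while C7 carries the nitro group and a methyl group. The product holds a six-membered ring of C7, C8, C9, C3, C6 and C5. As drawn, from left to right, this step is a Diels-Alder reaction.

The saddle point and the minima on both sides were optimised at B3LYP-D3(BJ)/def2-SVP. At the saddle point the reacting atoms form a ring of six atoms, and the shape is exo, with nitro as the reference group. Two questions are open. How high is the barrier at the level of the geometry? And how far does the number differ from level to level on these same geometries?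

The level is B3LYP-D3(BJ)/def2-SVP in the gas phase, the energies are given in electronic energy and a barrier is counted from the separated molecules, unless something else is named. For the step as a whole, the calculation arrives at a 9.5 kcal/mol barrier in electronic energy above the separated molecules at B3LYP-D3(BJ)/def2-SVP in the gas phase. Its two sides are separated by a reaction energy that comes to -50.5 kcal/mol in electronic energy between the separate, relaxed molecules of the two sides at B3LYP-D3(BJ)/def2-SVP in the gas phase.

Every other level here is a single point on those geometries. What becomes of the numbers when only the basis set is changed? On those geometries the calculation yields a 13.3 kcal/mol barrier in electronic energy above the separated molecules at B3LYP-D3(BJ)/def2-TZVP//B3LYP-D3(BJ)/def2-SVP in the gas phase. Over the whole step it has a reaction energy that comes to -42.1 kcal/mol in electronic energy between the separate, relaxed molecules of the two sides at B3LYP-D3(BJ)/def2-TZVP//B3LYP-D3(BJ)/def2-SVP in the gas phase. Put against the starting level, with B3LYP-D3(BJ)/def2-SVP as the reference, B3LYP-D3(BJ)/def2-TZVP//B3LYP-D3(BJ)/def2-SVP gives a barrier, counted from the separated molecules, that is 3.8 kcal/mol higher, in electronic energy in the gas phase.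

What do the two levels without the dispersion term give? On the same geometries the first of them has a 19.8 kcal/mol barrier in electronic energy above the separated molecules at B3LYP/def2-SVP//B3LYP-D3(BJ)/def2-SVP in the gas phase. The two ends of the step show a reaction energy that comes to -41.6 kcal/mol in electronic energy between the separate, relaxed molecules of the two sides at B3LYP/def2-SVP//B3LYP-D3(BJ)/def2-SVP in the gas phase. With B3LYP-D3(BJ)/def2-SVP as the reference, B3LYP/def2-SVP//B3LYP-D3(BJ)/def2-SVP gives a barrier, counted from the separated molecules, that is 10.3 kcal/mol higher, in electronic energy in the gas phase.

The second of them comes out with a 19.0 kcal/mol barrier in electronic energy above the separated molecules at B3LYP/6-31G(d)//B3LYP-D3(BJ)/def2-SVP in the gas phase. Alongside it stands a reaction energy that comes to -40.8 kcal/mol in electronic energy between the separate, relaxed molecules of the two sides at B3LYP/6-31G(d)//B3LYP-D3(BJ)/def2-SVP in the gas phase. With B3LYP-D3(BJ)/def2-SVP as the reference, B3LYP/6-31G(d)//B3LYP-D3(BJ)/def2-SVP gives a barrier, counted from the separated molecules, that is 9.5 kcal/mol higher, in electronic energy in the gas phase.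

Two levels with other functionals remain. The first of these has a 14.0 kcal/mol barrier in electronic energy above the separated molecules at ωB97X-D/def2-SVP//B3LYP-D3(BJ)/def2-SVP in the gas phase. For the whole step it gives a reaction energy that comes to -58.2 kcal/mol in electronic energy between the separate, relaxed molecules of the two sides at ωB97X-D/def2-SVP//B3LYP-D3(BJ)/def2-SVP in the gas phase. With B3LYP-D3(BJ)/def2-SVP as the reference, ωB97X-D/def2-SVP//B3LYP-D3(BJ)/def2-SVP gives a barrier, counted from the separated molecules, that is 4.5 kcal/mol higher, in electronic energy in the gas phase. The second has a 17.0 kcal/mol barrier in electronic energy above the separated molecules at ωB97M-V/def2-TZVP//B3LYP-D3(BJ)/def2-SVP in the gas phase. Its figure for the whole step is a reaction energy that comes to -51.2 kcal/mol in electronic energy between the separate, relaxed molecules of the two sides at ωB97M-V/def2-TZVP//B3LYP-D3(BJ)/def2-SVP in the gas phase. With B3LYP-D3(BJ)/def2-SVP as the reference, ωB97M-V/def2-TZVP//B3LYP-D3(BJ)/def2-SVP gives a barrier, counted from the separated molecules, that is 7.5 kcal/mol higher, in electronic energy in the gas phase.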